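Let us write the step across the board: `CC[C:8]#[N+:9][O-:1].Cl[CH:2]=[CH2:4]>>CC[C:8]1=[N:9][O:1][CH2:4][C@@H:2]1Cl`. The forecaster reasoned that the chlorine on C2 should give the alkene some inductive activation. It also thought that the same chlorine would get in the way at the carbon that must bond to C8.

Before we go on with that reasoning, we should name what stands on the board. The step drawn here, read from left to right, is a 1,3-dipolar cycloaddition of a nitrile oxide to an alkene. Partner A is `CC[C:8]#[N+:9][O-:1]`, which bears O1, C8 and N9, and partner B is `[CH2:4]=[CH:2]Cl`, which bears C2 and C4. In partner A the ethyl group is attached to C8, and C8 is joined to N9 by a triple bond. N9 bears the positive formal charge and O1 the negative one. In partner B the chlorine is attached to C2, and C2 is joined to the methylene end C4 by a double bond. Two bonds form, C8-C2 and O1-C4. The ring of the drawn product has five atoms: C8, N9, O1, C4 and C2. C2-C4 drops to a single bond, and C8-N9 is drawn triple on the left and double on the right.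

Now back to the forecast. The forecaster thought that the dipole would pay for bending out of its linear shape. It expected the ethyl group on C8 to have little effect. From these points it guessed a figure for the barrier in electronic energy above the separated molecules.

The forecaster mistook C8 for the more nucleophilic end toward the alkene, though in a nitrile oxide that end is the oxygen. It also thought that the chlorine would lower the energy at C2. From this it guessed that C8-C2 would be the shorter of the two forming bonds at the transition state, and it expected O1-C4 to lag. The forecaster expected an exothermic step. Forming bonds that stay long beside their final values should mark an early transition state.

We leave the forecast here and turn to the calculation, taking the questions in turn. Unless the sentence names something else, read every energy as electronic energy at ωB97M-V/def2-TZVP on geometries from B3LYP-D3(BJ)/def2-SVP in the gas phase and every barrier as measured from the separated molecules. We begin with the frontier orbitals of the two partners. The gap from the HOMO of partner B to the LUMO of partner A at B3LYP-D3(BJ)/def2-SVP, 7.7 eV, is larger than the gap from the HOMO of partner A to the LUMO of partner B at B3LYP-D3(BJ)/def2-SVP, 6.6 eV.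

What does it cost the two molecules to reach the saddle point? The 19.8 kcal/mol of electronic energy to distort partner A, the 5.7 kcal/mol of electronic energy to distort partner B and the electronic interaction energy of -15.3 kcal/mol between them add up to the barrier of 10.2 kcal/mol in electronic energy above the separated molecules at B3LYP-D3(BJ)/def2-SVP in the gas phase. How high is the saddle point on the energy scale of this text? The calculation arrives at a barrier of 14.8 kcal/mol above the separated molecules, in electronic energy at ωB97M-V/def2-TZVP//B3LYP-D3(BJ)/def2-SVP in the gas phase. The blind forecast of 13.0 kcal/mol for the barrier in electronic energy above the separated molecules at ωB97M-V/def2-TZVP//B3LYP-D3(BJ)/def2-SVP in the gas phase lies 1.8 kcal/mol under the calculated value and counts as a hit. Across the whole step we then come to a reaction energy of -48.1 kcal/mol between the separate, relaxed molecules of the two sides, in electronic energy at ωB97M-V/def2-TZVP//B3LYP-D3(BJ)/def2-SVP in the gas phase.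

How long are the two new contacts at the saddle point? The optimised structure has C8-C2 measuring 2.18 Å at the transition state. The forecast of 2.20 Å for C8-C2 is 0.02 Å longer than the calculated value and counts as a hit. The oxygen end of the dipole comes next, with O1-C4 measuring 2.26 Å. The forecast of 2.40 Å for O1-C4 is 0.14 Å longer than the calculated value and counts as a hit. For comparison, the path ends with C8-C2 measuring 1.51 Å at the product end of the path and O1-C4 measuring 1.44 Å.

How far have the bonds travelled by the saddle point? Bond orders are Wiberg bond orders in the IAO basis and charges are IAO charges, at B3LYP-D3(BJ)/def2-SVP. For the new contacts we read a C8-C2 bond order of 0.31 at the transition state and an O1-C4 bond order of 0.26. Among the bonds already present we read a C2-C4 bond order of 1.63, a C8-N9 bond order of 2.11 and an N9-O1 bond order of 1.39. C8-C2 has covered 32% of the way to its product bond order, and O1-C4 has covered 27% of the way to its product bond order. The calculation assigns a synchronicity of 0.92 at the transition state. On average the two forming bonds stand at 29% of their change in bond order at the transition state. The blind forecast that the transition state would be early holds: the transition state is early.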